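We start with what is drawn on the board, the group on each reacting atom. The alkyne is `COC(OC)[C:3]#[CH:7]`: C3 bears the dimethoxymethyl group, and C7 bears a hydrogen. The diazo partner of the acetyl member is `CC(=O)[CH:1]=[N+:2]=[N-:6]`. Its C1 carries an acetyl group and one hydrogen, N2 stands in the middle with a formal positive charge, and N6 sits at the end with a formal negative charge. The whole reaction, drawn out, is `CC(=O)[CH:1]=[N+:2]=[N-:6].COC(OC)[C:3]#[CH:7]>>COC(OC)[C:3]1=[CH:7][N:6]=[N:2][C@@H:1]1C(C)=O`.

Two bonds form in every member, C1-C3 and N6-C7, and the reacting atoms make a ring of five atoms at the transition state. C1-N2 drops to a single bond in the drawn product, and that product has a double bond at C3-C7. In the product C1 is a ring carbon that still holds its group, and its neighbour C3 still holds the dimethoxymethyl group.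

All four members share this. The one thing that varies is the group on C1. The hydrogen member is `[CH2:1]=[N+:2]=[N-:6]`, where C1 is a methylene end. The methyl member `C[CH:1]=[N+:2]=[N-:6]` has a single saturated carbon on C1, and the ethyl member `CC[CH:1]=[N+:2]=[N-:6]` has a chain of two carbons there. The acetyl member puts a carbonyl carbon on C1. As drawn, then, we have three kinds of neighbour for C1: a hydrogen, a saturated carbon and a carbonyl carbon. The varying group sits directly on one of the two carbons of the new C1-C3 bond, and C1 itself lies two bonds from N6.

What would one read into these structures? The forecaster reasoned that the dimethoxymethyl group would leave the alkyne modestly short of electrons. The forecaster expected the main contact to be between the filled orbital of the diazo compound and the empty orbital of the alkyne. A group that lifted that filled orbital should lower the barrier, and a group that pulled charge off C1 should raise it. An acetyl group was expected to do the latter, and the forecaster thought that its member would have the highest barrier. Methyl and ethyl should donate into the diazo unit and should make C1 a stronger nucleophile toward C3. Both should then come in under the hydrogen member. The forecaster judged that methyl would take up too little room at the forming C1-C3 bond to undo that gain. Ethyl should donate only slightly more than methyl and should take up more room at that bond. The forecaster expected that ethyl would sit slightly above methyl. The forecaster reasoned that an attractive contact with the dimethoxymethyl group would still keep ethyl below hydrogen.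

Now we go to the calculation. For everything that comes from here on, the level is ωB97M-V/def2-TZVP//B3LYP-D3(BJ)/def2-SVP in the gas phase, the energies are given in electronic energy and a barrier is counted from the separated molecules, unless something else is named. The ranking goes up on the board straight away. The blind forecast that the barriers would rise in the order the methyl member, the ethyl member, the hydrogen member and the acetyl member holds as far as the calculation tells them apart: in rising order of the barrier in electronic energy above the separated molecules at ωB97M-V/def2-TZVP//B3LYP-D3(BJ)/def2-SVP in the gas phase: the methyl member, 11.1 kcal/mol, and the ethyl member, 11.2 kcal/mol, about the same; the hydrogen member, 13.9 kcal/mol; the acetyl member, 15.4 kcal/mol. Beside it we note a range of 4.3 kcal/mol between the lowest and the highest value of the barrier in electronic energy above the separated molecules at ωB97M-V/def2-TZVP//B3LYP-D3(BJ)/def2-SVP in the gas phase in the series.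

A second set of barriers deserves a line of its own. There we write a range of 2.9 kcal/mol between the lowest and the highest value of the barrier in electronic energy above the separated molecules at B3LYP-D3(BJ)/def2-SVP in the gas phase in the series. Two entries of that set go beside it. One is a barrier of 10.1 kcal/mol in electronic energy above the separated molecules at B3LYP-D3(BJ)/def2-SVP in the gas phase for the hydrogen member. The other is a barrier of 10.3 kcal/mol in electronic energy above the separated molecules at B3LYP-D3(BJ)/def2-SVP in the gas phase for the acetyl member.

How far apart are the reacting atoms at the saddle point? We begin with the acetyl member, whose transition state is s-trans, the oxygen of the non-reacting carbonyl group lying on the side of its bond to C1 away from the double bond C1-N2. The optimised structures give C1-C3 at 2.23 Å and N6-C7 at 2.21 Å at the transition state of the acetyl member and C1-C3 at 2.23 Å and N6-C7 at 2.39 Å at the transition state of the hydrogen member. Underneath we write C1-C3 at 2.26 Å and N6-C7 at 2.36 Å at the transition state of the methyl member and C1-C3 at 2.28 Å and N6-C7 at 2.34 Å at the transition state of the ethyl member.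

For the bonds themselves we need one definition. Bond orders are Wiberg bond orders in the IAO basis, at B3LYP-D3(BJ)/def2-SVP. C1-C3 has made 30% of its change in bond order at the transition state of the acetyl member, and N6-C7 has made 27% of its change in bond order. On the next line, C1-C3 has made 29% of its change in bond order at the transition state of the hydrogen member, and N6-C7 has made 21% of its change in bond order. Then C1-C3 has made 28% of its change in bond order at the transition state of the methyl member, and N6-C7 has made 21% of its change in bond order. On a further line, C1-C3 has made 28% of its change in bond order at the transition state of the ethyl member, and N6-C7 has made 22% of its change in bond order. The transition state is early in all four members.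

Now we take the two ends of the reaction, the separate molecules and the ring. In rising order of the reaction energy in electronic energy between the separate, relaxed molecules of the two sides at ωB97M-V/def2-TZVP//B3LYP-D3(BJ)/def2-SVP in the gas phase: the ethyl member, -62.5 kcal/mol, and the methyl member, -61.8 kcal/mol, about the same; the hydrogen member, -59.3 kcal/mol; the acetyl member, -51.8 kcal/mol. Does the reaction energy go along with the barrier here?

Among the four members, in every pair that differs in both, the lower barrier in electronic energy above the separated molecules at ωB97M-V/def2-TZVP//B3LYP-D3(BJ)/def2-SVP in the gas phase goes with the lower reaction energy between the separate, relaxed molecules of the two sides.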